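The question is what the step `C[C:8]1=[CH:7][CH:10]=[C:1](c2ccccc2F)[CH2:5][S:3](=O)(=O)[CH2:4]1>>C[C:8](/[CH:7]=[CH:10]\[C:1](c1ccccc1F)=[CH2:5])=[CH2:4].O=[S:3]=O` does to its bonds, and where its barrier stands among the steps of its class. In the reactant `C[C:8]1=[CH:7][CH:10]=[C:1](c2ccccc2F)[CH2:5][S:3](=O)(=O)[CH2:4]1` a sulfonyl group sits in a ring of seven atoms, with S3 bearing two oxygens and joined to the methylene carbons C4 and C5. C5 is bonded to C1, a ring carbon that carries a phenyl group with fluorine at an ortho position. C4 is bonded to C8, a ring carbon that carries a methyl group. The ring holds two carbon-carbon double bonds, C1-C10 and C7-C8, linked by the single bond C10-C7, and C10 and C7 each carry one hydrogen. As drawn, from left to right, this step is a cheletropic loss of sulfur dioxide from a 2,7-dihydrothiepine 1,1-dioxide to a hexa-1,3,5-triene whose middle double bond is cis along the chain. Two bonds break, C5-S3 and C4-S3, and both of them end at S3. S3 departs as `O=S=O`, bound to its two oxygens alone. The six carbons of the ring remain as the open chain `[CH2:4]=[C:8](C)/[CH:7]=[CH:10]\[C:1](=[CH2:5])c1ccccc1F`. C1-C10 drops to a single bond, and C7-C8 drops to a single bond. C5-C1 rises to a double bond, C10-C7 rises to a double bond, and C8-C4 rises to a double bond. C5 and C4 now stand as the two methylene ends of the chain, each bearing two hydrogens and a double bond. Barriers from the reactant at its lowest located minimum, in electronic energy, in the gas phase, on geometries optimised at B3LYP-D3(BJ)/def2-SVP. At M06-2X/def2-TZVP this step's barrier is 36.0 kcal/mol, at ωB97M-V/def2-TZVP 38.8 kcal/mol: a move by +2.8 kcal/mol. Computed alike, 137 steps of its class show a median move of +2.7 kcal/mol; eight of ten are found in the span from +2.5 kcal/mol to +3.0 kcal/mol: this step lies inside that span. On a next step computed alike the M06-2X/def2-TZVP barrier and the class's median together estimate the barrier that ωB97M-V/def2-TZVP would give, allowance 0.3 kcal/mol: in eight of ten cases or more a counted step stayed within the allowance. If nothing is added, this step's barrier at M06-2X/def2-TZVP is 2.8 kcal/mol off the one at ωB97M-V/def2-TZVP; once the median is added the distance is 0.1 kcal/mol (the sum: 38.7 kcal/mol): within the allowance. This step is itself among the 137 steps counted.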